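Take this step: `CCC[CH2:9][OH:3].C[C:4](CCC#N)=[O:6]>>CCC[CH:9]=[O:3].C[C@H:4](CCC#N)[OH:6]`. You have two bonds to break, H9-C9 and O3-H3, and two to form, H9-C4 and H3-O6. Read the labels with me. H9 passes from C9 to C4, and H3 passes from O3 to O6. What happens to the carbon-oxygen bonds in between? C9-O3 rises to a double bond, and C4-O6 drops to a single bond. The cyano group at the end of the chain on C4 stays as drawn, and so does the propyl chain on C9. On the right-hand side, C4 carries a methyl group, the former H9, O6 and that chain, and it is drawn with a defined configuration. As drawn, from left to right, this step is an uncatalysed transfer of two hydrogens from an alcohol to a carbonyl group.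

The saddle point of this step and the minima on both sides were optimised at B3LYP-D3(BJ)/def2-SVP, and every further level you meet in this case is a single point on those structures. Two questions are open. How high is the saddle point? And how far does that number differ from level to level? Keep one convention in mind: unless something else is named, barriers are counted from the separated molecules and given in electronic energy, in the gas phase, at B3LYP-D3(BJ)/def2-SVP. At the geometry's own level, the calculation has a barrier that comes to 20.4 kcal/mol above the separated molecules, in electronic energy at B3LYP-D3(BJ)/def2-SVP in the gas phase. What do the single points say? The first of them brings a barrier that comes to 22.5 kcal/mol above the separated molecules, in electronic energy at PBE0-D3(BJ)/def2-TZVP//B3LYP-D3(BJ)/def2-SVP in the gas phase. Now take the third level, and you read a barrier that comes to 27.7 kcal/mol above the separated molecules, in electronic energy at ωB97X-D/6-311+G(d,p)//B3LYP-D3(BJ)/def2-SVP in the gas phase. Keep its functional, take another basis set, and you have a barrier that comes to 27.9 kcal/mol above the separated molecules, in electronic energy at ωB97X-D/def2-TZVP//B3LYP-D3(BJ)/def2-SVP in the gas phase.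

Now the reaction energies, in the same order of levels. The geometry's own level gives a 1.8 kcal/mol reaction energy between the separate, relaxed molecules of the two sides, in electronic energy at B3LYP-D3(BJ)/def2-SVP in the gas phase. Next on your list stands a 2.2 kcal/mol reaction energy between the separate, relaxed molecules of the two sides, in electronic energy at PBE0-D3(BJ)/def2-TZVP//B3LYP-D3(BJ)/def2-SVP in the gas phase. The third level has a 1.8 kcal/mol reaction energy between the separate, relaxed molecules of the two sides, in electronic energy at ωB97X-D/6-311+G(d,p)//B3LYP-D3(BJ)/def2-SVP in the gas phase. The fourth has a 2.1 kcal/mol reaction energy between the separate, relaxed molecules of the two sides, in electronic energy at ωB97X-D/def2-TZVP//B3LYP-D3(BJ)/def2-SVP in the gas phase.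

Back to the saddle point: how far does each single point lie from the geometry's own level? Take the levels in the order you used for the barriers. Going from B3LYP-D3(BJ)/def2-SVP to PBE0-D3(BJ)/def2-TZVP//B3LYP-D3(BJ)/def2-SVP, in electronic energy in the gas phase, raises the barrier, counted from the separated molecules, by 2.1 kcal/mol. Next, going from B3LYP-D3(BJ)/def2-SVP to ωB97X-D/6-311+G(d,p)//B3LYP-D3(BJ)/def2-SVP, in electronic energy in the gas phase, raises the barrier, counted from the separated molecules, by 7.3 kcal/mol. Lastly, going from B3LYP-D3(BJ)/def2-SVP to ωB97X-D/def2-TZVP//B3LYP-D3(BJ)/def2-SVP, in electronic energy in the gas phase, raises the barrier, counted from the separated molecules, by 7.5 kcal/mol.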